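Take the reaction as drawn, `O=C1CC[N+:9](=[CH2:8])[N-:1]1.CN(C)C(=O)[CH:2]=[CH2:6]>>CN(C)C(=O)[C@@H:2]1[CH2:8][N:9]2CCC(=O)[N:1]2[CH2:6]1`, and look at what sits on the reacting atoms. C8 is a bare methylene end, double-bonded to N9, and N9 carries the positive charge. N1 carries the negative charge and is bonded to N9 and to the ring carbonyl carbon, in a five-membered ring. On the other molecule, C6 is a bare methylene end and C2 bears the dimethylamide group. What must change? C8-C2 forms, N1-C6 forms, C8-N9 drops to a single bond, and C2-C6 drops to a single bond.

The step drawn here, read from left to right, is a 1,3-dipolar cycloaddition of an azomethine imine to an alkene.

How high should the climb be? The forecaster reasoned that the amide group would be a moderate acceptor. The alkene should then be activated but not strongly. The forecaster expected a barrier in keeping with that mild activation. And the energy of the whole step? The forecaster thought that two pi bonds would become two sigma bonds and that the charge-separated dipole would be neutralized. It expected a strongly exothermic step, tempered by the lost delocalization of the dipole and the cost of closing the fused bicyclic system.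

Let us fix the convention: unless something else is named, an energy here is an electronic energy at ωB97M-V/def2-TZVP on geometries from B3LYP-D3(BJ)/def2-SVP in the gas phase and a barrier is counted from the separated molecules. The transition state computed for this step is the exo one. The saddle point then stands at a barrier of 7.6 kcal/mol above the separated molecules, in electronic energy at ωB97M-V/def2-TZVP//B3LYP-D3(BJ)/def2-SVP in the gas phase. The blind forecast of 14.0 kcal/mol for the barrier in electronic energy above the separated molecules at ωB97M-V/def2-TZVP//B3LYP-D3(BJ)/def2-SVP in the gas phase lies 6.4 kcal/mol over the calculated value.

Does the kind of energy change the answer? Take in zero-point energy and you reach a barrier of 9.7 kcal/mol above the separated molecules, in electronic energy with zero-point energy at ωB97M-V/def2-TZVP//B3LYP-D3(BJ)/def2-SVP in the gas phase. Enthalpy gives a barrier of 8.8 kcal/mol above the separated molecules, in enthalpy at ωB97M-V/def2-TZVP//B3LYP-D3(BJ)/def2-SVP in the gas phase. Go on to free energy and you meet a barrier of 24.4 kcal/mol above the separated molecules, in free energy (harmonic, 1 atm) at ωB97M-V/def2-TZVP//B3LYP-D3(BJ)/def2-SVP in the gas phase. Treat the low modes after Grimme and you find a barrier of 24.2 kcal/mol above the separated molecules, in free energy (low modes after Grimme, 1 atm) at ωB97M-V/def2-TZVP//B3LYP-D3(BJ)/def2-SVP in the gas phase. What is a standard state? For dissolved molecules, it is a concentration of unit molarity for each species. In that state the harmonic treatment gives a barrier of 22.5 kcal/mol above the separated molecules, in free energy (harmonic, 1 M) at ωB97M-V/def2-TZVP//B3LYP-D3(BJ)/def2-SVP in the gas phase, and the Grimme treatment gives a barrier of 22.4 kcal/mol above the separated molecules, in free energy (low modes after Grimme, 1 M) at ωB97M-V/def2-TZVP//B3LYP-D3(BJ)/def2-SVP in the gas phase.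

From where do you count? Counted from the complex of the two partners the barrier in electronic energy at B3LYP-D3(BJ)/def2-SVP in the gas phase is 13.7 kcal/mol higher than counted from the separated molecules. One caution: in a basis of this size each partner borrows the other's basis functions once the two are close, which lowers the complex and the transition state by a few kcal/mol against the separated molecules (basis-set superposition). So much for the gap between the two zeros; now the barrier itself. From the complex you get a barrier of 19.8 kcal/mol above the complex of the two partners, in electronic energy at ωB97M-V/def2-TZVP//B3LYP-D3(BJ)/def2-SVP in the gas phase. The same zero gives a barrier of 23.0 kcal/mol above the complex of the two partners, in free energy (harmonic, 1 atm) at ωB97M-V/def2-TZVP//B3LYP-D3(BJ)/def2-SVP in the gas phase.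

Where does the step lead? The path ends with a reaction energy that comes to -30.3 kcal/mol between the minima at the two ends of the path, in electronic energy at ωB97M-V/def2-TZVP//B3LYP-D3(BJ)/def2-SVP in the gas phase. The separated sides show a reaction energy that comes to -45.2 kcal/mol between the separate, relaxed molecules of the two sides, in electronic energy at ωB97M-V/def2-TZVP//B3LYP-D3(BJ)/def2-SVP in the gas phase. The blind forecast of -36.0 kcal/mol for the reaction energy in electronic energy between the separate, relaxed molecules of the two sides at ωB97M-V/def2-TZVP//B3LYP-D3(BJ)/def2-SVP in the gas phase lies 9.2 kcal/mol over the calculated value.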